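Which bonds have to be made and which broken, and between which labelled atoms? You can read that from the step as drawn: `O=[c:9]1[o:6][c:2](-c2ccc(C3CCCC3)o2)[n:7][s:8]1>>O=[C:9]=[O:6].c1cc([C:2]#[N+:7][S-:8])oc1C1CCCC1`. The step drawn here, read from left to right, is a loss of carbon dioxide from a 1,3,4-oxathiazol-2-one to a nitrile sulfide.

What do you have on the left? One molecule, built on a five-membered heterocycle that holds a carbonyl group. A furan ring hangs on this heterocycle, and the furan in turn carries a cyclopentyl group. What do you have on the right? Two molecules: carbon dioxide, with its two carbon-oxygen double bonds, and the nitrile sulfide, an open chain that ends in sulfur and carries the same substituted furan at its carbon end.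

Now the bonds. C2-O6 breaks, and S8-C9 breaks; both are bonds of the heterocycle. And what forms? No bond joins two atoms that were apart on the left: every bonded pair on the right is already bonded in the reactant. What changes is how those pairs are drawn. C9-O6 is a double bond in carbon dioxide, and C2-N7 is a triple bond in the nitrile sulfide.

What sits at the reacting atoms? C2 bears the furan ring, through the furan carbon next to the furan oxygen. C9 bears the carbonyl oxygen, and that oxygen departs with it. N7 and S8 bear no substituent. Where do the formal charges stand on the right? N7 carries a plus charge, and S8, now the terminal atom, carries a minus charge. Carbon dioxide carries none.

Everything here is at B3LYP-D3(BJ)/def2-SVP in the gas phase, the geometries and harmonic frequencies too; each reaction energy is the difference between the separate, relaxed molecules of the two sides: what the product side has, less what the reactant side has; throughout this class one molecule becomes two; 298.15 K, every species an ideal gas at 1 atm. For this step the calculation gives a reaction energy of 13.1 kcal/mol in electronic energy and of -0.4 kcal/mol in free energy: its correction is -13.5 kcal/mol. -12.3 kcal/mol is the entropy term by itself: splitting one molecule into two trades vibration for translation and rotation; beside the entropy term stands -1.2 kcal/mol of zero-point energy and thermal enthalpy. Leaving the class aside and counting all 8,144 computed steps in which one molecule becomes two, none larger than 24 non-hydrogen atoms, the middle one of the corrections is -15.1 kcal/mol; four in five stay between -17.1 kcal/mol and -13.3 kcal/mol; so a step of no known class is estimated by its electronic reaction energy less 15.1 kcal/mol, with 2.0 kcal/mol as the margin. That margin comes from the steps counted, most of which lose a small molecule, and does not hold for every class: many steps that split a molecule take off about 18 kcal/mol. Within the class, over 261 counted steps, the correction has its median at -14.0 kcal/mol; -14.4 kcal/mol to -13.8 kcal/mol holds four of five; this step lies over that range. The finer rule puts the reaction energy in free energy of a further step of the class at its electronic reaction energy less 14.0 kcal/mol, margin 0.4 kcal/mol (how far that range reaches from its median); the margins told here describe the correction's spread, not the reaction energy's accuracy. For this step the coarser estimate is -2.0 kcal/mol, the computed value -0.4 kcal/mol: 1.6 kcal/mol away, inside the coarser rule's margin of 2.0 kcal/mol. The class's rule on this step: 13.1 kcal/mol less 14.0 kcal/mol gives -0.9 kcal/mol, 0.5 kcal/mol from the computed -0.4 kcal/mol, outside the class's margin of 0.4 kcal/mol; the nearer estimate is the class's. On the same geometries ωB97M-V/def2-TZVP gives this step an electronic reaction energy of +21.5 kcal/mol. In free energy that makes +8.0 kcal/mol, so the sign there depends on the level.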